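`Fc1ccc(C[S:7][O:4][CH2:2][C:3]#[CH:8])cc1`

Reading the drawing: S7 carries a benzyl group with a fluorine para on its ring, and its other neighbour is O4, which holds the propargyl chain through C2, a methylene; C3 and C8 are the alkyne carbons, and C8 is the terminal one, with one hydrogen. The reaction as drawn is `Fc1ccc(C[S:7][O:4][CH2:2][C:3]#[CH:8])cc1>>Fc1ccc(C[S@:7]([CH:8]=[C:3]=[CH2:2])=[O:4])cc1`. The step drawn here, read from left to right, is a [2,3]-sigmatropic rearrangement of a propargylic sulfenate to an allenyl sulfoxide.

Left side, the sulfenate: O4 has two single bonds, one to S7 and one to C2. Right side, the sulfoxide: S7 has three neighbours, namely O4, the benzylic carbon and C8, and the three-carbon chain is an allene, with C3 in the middle bearing no hydrogen, C2 as its terminal methylene, and C8 bearing one hydrogen and S7. New on the product side: C8-S7. Gone: C2-O4. Two drawn single bonds change as well: O4-S7 rises to a double bond, and C3-C2 rises to a double bond. C8-C3 is a triple bond on the left and a double bond on the right. Note for later: the product is drawn with a defined configuration at S7. At the transition state, S7, O4, C2, C3 and C8 form a ring of five atoms.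

A reaction energy is the difference between the reactant and the product, each at its lowest located minimum; the geometries come from B3LYP-D3(BJ)/def2-SVP and stay the same at both levels; the energies are electronic, in the gas phase. This step's reaction energy reads 2.0 kcal/mol at B3LYP-D3(BJ)/def2-SVP and -5.2 kcal/mol at ωB97M-V/def2-TZVP; that is a shift of -7.2 kcal/mol; the two levels give the reaction energy opposite signs. In this class, with 89 steps counted, the shift has a median of -7.8 kcal/mol, eight of ten from -9.2 kcal/mol to -6.7 kcal/mol; this step is among those counted and lies inside that span. On a further step of the class, the class's rule gives that step's reaction energy at ωB97M-V/def2-TZVP as the one at B3LYP-D3(BJ)/def2-SVP less 7.8 kcal/mol, allowing 1.4 kcal/mol, as far as that span reaches from the median; the margin tells how well the one level can stand in for the other in this class, not how accurate either is. Worked on this step, 2.0 kcal/mol less 7.8 kcal/mol makes -5.8 kcal/mol, where ωB97M-V/def2-TZVP gives -5.2 kcal/mol; the difference, 0.6 kcal/mol, is inside the margin.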